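The drawing holds few groups, and all of them sit on or next to the reacting atoms: `C/[N+:2]([CH2-:8])=[CH:1]/C.C/[CH:5]=[CH:3]\OC(F)(F)F>>C[N:2]1[CH2:8][C@H:3](OC(F)(F)F)[C@H:5](C)[C@@H:1]1C`. In the left partner N2 carries a formal positive charge and a methyl group, and it stands between C8, a methylene end with a formal negative charge, and C1, which bears one hydrogen and a methyl group. In the right partner C5 bears a methyl group and C3 a trifluoromethoxy group, the oxygen of that group standing directly on the alkene carbon.

As drawn, from left to right, this step is a 1,3-dipolar cycloaddition of an azomethine ylide to an alkene.

Two bonds form, C1-C5 and C8-C3, and a five-membered ring closes, made up of N2, C8, C3, C5 and C1. Read from the labels, C1-C5 joins two carbons that each bear a methyl group, and C8-C3 joins the methylene end to the carbon with the trifluoromethoxy group. C1-N2 drops to a single bond, and C5-C3 drops to a single bond. In the ring as drawn, C3 keeps the trifluoromethoxy group, C5 and C1 keep their methyl groups and N2 keeps its own. The transition state treated here is the exo one, with the methyl group on C5 as the reference group.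

From here on, unless something else is named, barriers are counted from the complex of the two partners and given in electronic energy, in the gas phase, at B3LYP-D3(BJ)/def2-SVP. Throughout, bond orders are Wiberg bond orders in the IAO basis and charges are IAO charges.

The atoms to watch are C1 and C5 on one side and C8 and C3 on the other: 3% into the stretch of the path in which the bonds change, the electronic energy at B3LYP-D3(BJ)/def2-SVP in the gas phase stands at 2.6 kcal/mol above the complex of the two partners; C1-C5 is 2.85 Å long (bond order 0.07), C8-C3 is 2.86 Å long (0.07). Where does the transition state lie? The transition state lies at 37% of the stretch of the path in which the bonds change. How long are C1-C5 and C8-C3 there? 37% into the stretch of the path in which the bonds change, the electronic energy at B3LYP-D3(BJ)/def2-SVP in the gas phase stands at 5.7 kcal/mol above the complex of the two partners; C1-C5 is 2.44 Å long (bond order 0.26), C8-C3 is 2.47 Å long (0.26). How high is that point? The calculation gives a 5.7 kcal/mol barrier in electronic energy above the complex of the two partners at B3LYP-D3(BJ)/def2-SVP in the gas phase. Beside it stands a 7.3 kcal/mol barrier in electronic energy above the complex of the two partners at ωB97M-V/def2-TZVP//B3LYP-D3(BJ)/def2-SVP in the gas phase. How far have the two forming bonds come at that point? The two forming bonds have made 25% of their change in bond order at the transition state, on average: by that measure (under 40% early, over 60% late) it is early; where it lies on the way, in per cent of the stretch, is another measure. Along the path the bonds change in one stage.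

Then C1-C5 and C8-C3 once more: 98% into the stretch of the path in which the bonds change, the electronic energy at B3LYP-D3(BJ)/def2-SVP in the gas phase stands at 46.9 kcal/mol below the complex of the two partners; C1-C5 is 1.65 Å long (bond order 0.93), C8-C3 is 1.69 Å long (0.92). At 98% of that stretch the path is not yet at its end: the energy there lies 13.2 kcal/mol above the minimum at the product end of the path. The whole step comes out with a reaction energy of -60.1 kcal/mol in electronic energy between the minima at the two ends of the path at B3LYP-D3(BJ)/def2-SVP in the gas phase.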